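What did the forecaster have to go on? It had the drawn structures, the list of bonds that change, and the method; it had no energy, no length and no bond order. The starting material `CN1C[CH2:3][C:9](=O)[CH2:4]C1=O` is a six-membered ring that holds a nitrogen with a methyl group, a lactam carbonyl and a ketone carbon, C9. C4 lies between the two carbonyl carbons and carries H4. C3 is the ring methylene on the other side of C9. On the way to `[CH3:3]CN(C)C(=O)[CH:4]=[C:9]=O` the bond C3-C9 breaks and the ring opens, C4-H4 breaks, and C3-H4 forms, so that C3 ends as the methyl end of an ethyl group on nitrogen. C9 ends as the central carbon of a ketene. The reacting atoms H4, C4, C9 and C3 form a ring of four atoms at the transition state.

How did the forecaster get from there to its guesses? The forecaster reasoned that a hydrogen which must bridge two carbons across a third would cost a great deal of energy. It thought that the position of C4 between two carbonyl groups should make the hydrogen easier to remove, and that the amide carbonyl would take up negative character developing at C4. The forecaster argued that the ketene would be conjugated with that same carbonyl. It reasoned, probably mistakenly, that the nitrogen lone pair could help C3 as its bond to C9 stretches; that lone pair is delocalised into the amide carbonyl, and a saturated carbon separates it from C3. The forecaster concluded that these helps should temper the barrier. For the geometry it pictured the ring bond stretched but not yet gone, and it expected the hydrogen roughly midway between its two carbons. The forecaster inferred from this that the transition state would be central.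

What has to be known before anything else? The geometry at the saddle point. The optimised structure has C4-H4 at 1.11 Å at the reactant end of the path, and then C4-H4 at 1.59 Å at the transition state. On this distance, the forecast of 1.40 Å for C4-H4 was 0.19 Å too short. And the ring bond that opens? It starts as C3-C9 at 1.51 Å at the reactant end of the path and appears as C3-C9 at 1.84 Å at the transition state. The forecast of 2.10 Å for C3-C9 was 0.26 Å too long.

How far have the bonds come? A convention is needed here: the charges are IAO charges and the bond orders are of Wiberg's kind, in the IAO basis, at B3LYP-D3(BJ)/def2-SVP. By that count, C4-H4 stands at 72% of its change in bond order at the transition state, and C3-C9 stands at 45% of its change in bond order. For the new bond, C3-H4 stands at 30% of its change in bond order. Over the set, the three forming and breaking bonds have made 49% of their change in bond order on average. Where the saddle point lies on the path: the blind forecast that the transition state would be central holds: this is a central transition state.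

How high is the climb? The convention comes before the number: the level is ωB97M-V/def2-TZVP//B3LYP-D3(BJ)/def2-SVP in the gas phase and the energies are given in electronic energy, unless something else is named; a barrier is counted from the minimum at the reactant end of the path. The calculation arrives at a barrier in electronic energy above the minimum at the reactant end of the path at ωB97M-V/def2-TZVP//B3LYP-D3(BJ)/def2-SVP in the gas phase that comes to 88.3 kcal/mol. As to that height, the blind forecast of 60.0 kcal/mol for the barrier in electronic energy above the minimum at the reactant end of the path at ωB97M-V/def2-TZVP//B3LYP-D3(BJ)/def2-SVP in the gas phase was 28.3 kcal/mol too low.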